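`COC(=O)[CH:9]=[N+:6]=[N-:3].C[C:7](C)=[N:4]CC#N`

The ring of five atoms in which the bonds change, C9, N6, N3, N4 and C7, can be read off the reaction as drawn: `COC(=O)[CH:9]=[N+:6]=[N-:3].C[C:7](C)=[N:4]CC#N>>COC(=O)[C@H:9]1[N:6]=[N:3][N:4](CC#N)[C:7]1(C)C`. The step drawn here, read from left to right, is a 1,3-dipolar cycloaddition of a diazo compound to an imine.

In `COC(=O)[CH:9]=[N+:6]=[N-:3]`, C9 carries the ester group and one hydrogen and is bonded to N6, and N3 is the terminal nitrogen. In `C[C:7](C)=[N:4]CC#N`, C7 carries two methyl groups and is doubly bonded to N4, and N4 carries a methylene group bearing the cyano group. Two bonds form: C9-C7 forms and N3-N4 forms. As drawn, C9-N6 drops to a single bond and C7-N4 drops to a single bond. The optimised transition state is s-trans: the oxygen of the non-reacting carbonyl group on C9 lies on the side of its bond to C9 away from the double bond C9-N6.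

Three questions are open. How high is the saddle point of this step? How does that height respond when the energy of the same structures is evaluated by other methods? And where in energy does the path end?

The height needs a convention, and the level is ωB97M-V/def2-TZVP//B3LYP-D3(BJ)/def2-SVP in the gas phase and the energies are given in electronic energy, unless something else is named; a barrier is counted from the separated molecules. On that footing the step has a barrier in electronic energy above the separated molecules at ωB97M-V/def2-TZVP//B3LYP-D3(BJ)/def2-SVP in the gas phase that comes to 23.4 kcal/mol.

That number is one of several that belong to this saddle point. Keeping the structures of the saddle point and of the minima on both sides as B3LYP-D3(BJ)/def2-SVP gave them, the barrier in electronic energy above the separated molecules in the gas phase is 17.8 kcal/mol at B3LYP-D3(BJ)/def2-SVP, 22.6 kcal/mol at M06-2X/6-311+G(d,p), 21.9 kcal/mol at PBE0-D3(BJ)/def2-TZVP, 23.7 kcal/mol at ωB97X-D/6-311+G(d,p) and 23.4 kcal/mol at ωB97M-V/def2-TZVP. Each alternative can also be read as a shift against the method that supplied the structures. In electronic energy in the gas phase, the change from B3LYP-D3(BJ)/def2-SVP to M06-2X/6-311+G(d,p)//B3LYP-D3(BJ)/def2-SVP raises the barrier, counted from the separated molecules, by 4.8 kcal/mol. Next, in electronic energy in the gas phase, the change from B3LYP-D3(BJ)/def2-SVP to PBE0-D3(BJ)/def2-TZVP//B3LYP-D3(BJ)/def2-SVP raises the barrier, counted from the separated molecules, by 4.1 kcal/mol. The third comparison runs the same way: in electronic energy in the gas phase, the change from B3LYP-D3(BJ)/def2-SVP to ωB97X-D/6-311+G(d,p)//B3LYP-D3(BJ)/def2-SVP raises the barrier, counted from the separated molecules, by 5.9 kcal/mol. Each of these numbers describes one method applied to one set of structures, and a verdict among the methods lies outside what they show.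

There remains the end of the path. In `COC(=O)[C@H:9]1[N:6]=[N:3][N:4](CC#N)[C:7]1(C)C` the ring is closed, with C9 joined to N6 and C7, and N4 joined to N3 and C7. The step has a reaction energy in electronic energy between the minima at the two ends of the path at B3LYP-D3(BJ)/def2-SVP in the gas phase that comes to -4.4 kcal/mol. The calculation also yields a reaction energy in electronic energy between the minima at the two ends of the path at ωB97M-V/def2-TZVP//B3LYP-D3(BJ)/def2-SVP in the gas phase that comes to -8.8 kcal/mol.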